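I start with the drawn structures. The methyl member is `C[c:6]1[nH][n:5](C)[c:8](=[O:7])[cH:9]1` and it goes to `C[C:6]1([CH:9]=[C:8]=[O:7])N[N:5]1C`. The hydrogen member is `C[n:5]1[nH][cH:6][cH:9][c:8]1=[O:7]` and it goes to `C[N:5]1N[CH:6]1[CH:9]=[C:8]=[O:7]`. In each, N5 carries a methyl group and sits between the ring nitrogen that bears a hydrogen and the carbonyl carbon C8. C8 carries O7 and is joined to C9, and C9 is joined to C6. The bond N5-C8 breaks. The bond N5-C6 forms. A five-membered ring becomes a three-membered ring with a ketene arm hanging from it.

What is changed? Only the group on C6, methyl or hydrogen. I note where that puts it: directly on an atom that receives a new bond, and away from the breaking end at C8.

Now the forecast made from the structures alone. The forecaster reasoned that a methyl on a trigonal carbon would stabilise the conjugated reactant more than the transition state. It reasoned that N5 would have to approach a carbon already carrying a methyl, and that this would cost something the hydrogen case is spared. The forecaster thought any help from the methyl toward positive character at C6 would be slight. It therefore expected the hydrogen member to have the lower barrier, with the gap kept moderate because the group should touch only the forming end.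

I fix my convention before any energy: unless something else is named, an energy here is an electronic energy at ωB97M-V/def2-TZVP on geometries from B3LYP-D3(BJ)/def2-SVP in the gas phase, and a barrier is counted from the minimum at the reactant end of the path. On the order of the two, the blind forecast that the hydrogen member would have the lower barrier does not hold: the barrier in electronic energy above the minimum at the reactant end of the path at ωB97M-V/def2-TZVP//B3LYP-D3(BJ)/def2-SVP in the gas phase for the methyl member, 87.8 kcal/mol, is lower than that for the hydrogen member, 90.6 kcal/mol. The blind forecast of 2.5 kcal/mol for the gap by which the hydrogen member would lie below the other, both barriers taken in electronic energy above the minimum at the reactant end of the path at ωB97M-V/def2-TZVP//B3LYP-D3(BJ)/def2-SVP in the gas phase, came out 5.3 kcal/mol too large. I write the difference down once: the barrier in electronic energy above the minimum at the reactant end of the path at ωB97M-V/def2-TZVP//B3LYP-D3(BJ)/def2-SVP in the gas phase of the methyl member lies 2.8 kcal/mol below that of the hydrogen member.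

Next I look at the transition states themselves. For that I need definitions: bond orders are Wiberg bond orders in the IAO basis and charges are IAO charges, at B3LYP-D3(BJ)/def2-SVP. The varied group stands on C6. I ask about C6 at once, and the calculation finds that the charge on C6 at the transition state of the methyl member, 0.30 e, is more positive than that at the transition state of the hydrogen member, 0.15 e. Then the remaining reacting atoms and the two bonds at N5: the two members are about the same in the mean share of their change in bond order that the two forming and breaking bonds have made, the charge on C8, the charge on N5 and the synchronicity, all at the transition state. As to position on the path, the transition state is central in both members. Where does each step end? In the computed end points, the reaction energy in electronic energy between the minima at the two ends of the path at ωB97M-V/def2-TZVP//B3LYP-D3(BJ)/def2-SVP in the gas phase for the hydrogen member, 51.0 kcal/mol, is lower than that for the methyl member, 54.5 kcal/mol. I finish with the geometry's own level. There the methyl member has a barrier of 91.7 kcal/mol in electronic energy above the minimum at the reactant end of the path at B3LYP-D3(BJ)/def2-SVP in the gas phase for the methyl member. The hydrogen member has a barrier of 94.5 kcal/mol in electronic energy above the minimum at the reactant end of the path at B3LYP-D3(BJ)/def2-SVP in the gas phase for the hydrogen member.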